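Question: how high is the barrier for the ring closure between `[CH2:4]=[N+:3]([O-:6])CC(=O)OC` and `[CH:9]#[C:8]C(F)(F)F`, and which of the several correct numbers is meant?

Read the structures as drawn. C4 is an unsubstituted methylene end, doubly bonded to N3, which carries a formal positive charge; O6 on N3 carries the negative one. The ester group is attached to N3 through one further methylene carbon. In the alkyne, C8 bears the trifluoromethyl group and C9 bears only hydrogen. C4-C9 forms and O6-C8 forms, giving `COC(=O)CN1CC=C(C(F)(F)F)O1`, and the reacting atoms make a ring of five atoms at the transition state.

The forecaster reasoned that the bare methylene end would offer little hindrance. It thought that the ester group, one carbon removed, would only mildly affect the dipole. The forecaster argued that the trifluoromethyl group would make the alkyne a good partner for the oxygen end, so the barrier was expected to be below that of an unactivated alkyne. It reasoned that bending both partners toward the ring should still cost energy. The reaction energy was expected to be strongly negative, since the forecaster pictured two new single bonds replacing pi bonding.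

For the energies, the level is ωB97M-V/def2-TZVP//B3LYP-D3(BJ)/def2-SVP in the gas phase and the energies are given in electronic energy, unless something else is named; a barrier is counted from the separated molecules. The saddle point then stands for a barrier of 6.7 kcal/mol in electronic energy above the separated molecules at ωB97M-V/def2-TZVP//B3LYP-D3(BJ)/def2-SVP in the gas phase. On the height of this climb, the blind forecast of 12.0 kcal/mol for the barrier in electronic energy above the separated molecules at ωB97M-V/def2-TZVP//B3LYP-D3(BJ)/def2-SVP in the gas phase lies 5.3 kcal/mol over the calculated value. The ring closure comes with a reaction energy in electronic energy between the separate, relaxed molecules of the two sides at ωB97M-V/def2-TZVP//B3LYP-D3(BJ)/def2-SVP in the gas phase that comes to -57.9 kcal/mol. The blind forecast of -52.0 kcal/mol for the reaction energy in electronic energy between the separate, relaxed molecules of the two sides at ωB97M-V/def2-TZVP//B3LYP-D3(BJ)/def2-SVP in the gas phase lies 5.9 kcal/mol over the calculated value.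

Now the kind of energy. Zero-point energy is the vibrational energy that a molecule keeps even in its lowest vibrational state. With it included, the same saddle point means a barrier of 7.9 kcal/mol in electronic energy with zero-point energy above the separated molecules at ωB97M-V/def2-TZVP//B3LYP-D3(BJ)/def2-SVP in the gas phase. The next kind yields a barrier of 7.4 kcal/mol in enthalpy above the separated molecules at ωB97M-V/def2-TZVP//B3LYP-D3(BJ)/def2-SVP in the gas phase. The harmonic treatment leads to a barrier of 20.5 kcal/mol in free energy (harmonic, 1 atm) above the separated molecules at ωB97M-V/def2-TZVP//B3LYP-D3(BJ)/def2-SVP in the gas phase. Treating the low modes differently, the calculation gives a barrier of 21.2 kcal/mol in free energy (low modes after Grimme, 1 atm) above the separated molecules at ωB97M-V/def2-TZVP//B3LYP-D3(BJ)/def2-SVP in the gas phase. Changing the standard state leaves a barrier of 19.3 kcal/mol in free energy (low modes after Grimme, 1 M) above the separated molecules at ωB97M-V/def2-TZVP//B3LYP-D3(BJ)/def2-SVP in the gas phase.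

Finally the starting point of the count. The two partners form a complex, and from there one obtains a barrier of 11.4 kcal/mol in electronic energy above the complex of the two partners at ωB97M-V/def2-TZVP//B3LYP-D3(BJ)/def2-SVP in the gas phase. At the level of the geometry, counted from the complex of the two partners the barrier in electronic energy at B3LYP-D3(BJ)/def2-SVP in the gas phase is 7.3 kcal/mol higher than counted from the separated molecules. One caution: in a basis of this size each partner borrows the other's basis functions once the two are close, which lowers the complex and the transition state by a few kcal/mol against the separated molecules (basis-set superposition).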